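Take the two molecules as drawn and look at what sits on the reacting atoms: `[CH2:7]=[S+:5][O-:3].c1ccc(C[C:6]#[CH:4])nc1>>c1ccc(C[C:6]2=[CH:4][O:3][S:5][CH2:7]2)nc1`. As drawn, from left to right, this step is a 1,3-dipolar cycloaddition of a sulfine (a thiocarbonyl oxide) to an alkyne. What do you find on the sulfine? Its carbon, C7, carries two hydrogens and is drawn double-bonded to S5, and S5 carries O3. You see a formal positive charge on S5 and a formal negative charge on O3. And on the alkyne? C4 is its terminal carbon, with one hydrogen on it. C6, the inner carbon, carries a methylene group, and that methylene joins C6 to a pyridine ring at the ring carbon next to the nitrogen. Which bonds must change? Two bonds form: C7-C6 joins the sulfine's carbon to the inner alkyne carbon, and O3-C4 joins the sulfine's oxygen to the terminal alkyne carbon. C7-S5 drops to a single bond, and C6-C4, drawn triple in the alkyne, is drawn double in the product. What ring do you get? It runs C6, C4, O3, S5, C7 and back to C6, and it bears no formal charge.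

A solvent model enters by single points alone, on the geometries optimised in the gas phase; a barrier is counted from the separated molecules; the level is B3LYP-D3(BJ)/def2-SVP throughout, and the kind of energy is electronic. This step has a barrier of 11.8 kcal/mol in the gas phase and one of 14.6 kcal/mol in a conductor-like polarizable continuum model of acetonitrile; that makes a shift of +2.8 kcal/mol. With 695 steps of this class counted, the shifts centre on a median of +3.1 kcal/mol, with eight of ten inside +1.5 kcal/mol to +4.2 kcal/mol; this step belongs to those counted and lies within that span. When a further step of the class is taken up, add 3.1 kcal/mol to its barrier in the gas phase to estimate the one in the conductor-like model of acetonitrile; that estimate has a margin of 1.6 kcal/mol, the span's greatest distance from the median; such a margin leaves the continuum model's own error aside; the margin of this class is larger than half of its median shift (1.6 kcal/mol against 3.1 kcal/mol): in eight of ten counted steps the barrier shifts the same way, by +1.5 kcal/mol at one end and +4.2 kcal/mol at the other. Carried out on this step, the rule gives 11.8 kcal/mol plus 3.1 kcal/mol, that is 14.9 kcal/mol; the calculation in the conductor-like model of acetonitrile gives 14.6 kcal/mol, a distance of 0.3 kcal/mol, inside the margin; with nothing added the gap would be 2.8 kcal/mol. The def2-SVP basis is too small for the bonds of oxidised sulfur. On the same geometries the more reliable ωB97M-V/def2-TZVP gives this step a gas-phase barrier of 22.9 kcal/mol.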